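Step as drawn, for later use: `CC[C:8]#[N+:4][CH2-:1].Fc1cc(F)cc([C:7]#[N:2])c1>>CC[C:8]1=[N:4][CH2:1][N:2]=[C:7]1c1cc(F)cc(F)c1`. Start with what sits at each reacting atom. On the left stands the nitrile ylide: C8 carries an ethyl group and a triple bond to N4, N4 has the formal positive charge, and C1, bonded to N4, is a methylene end with the formal negative charge. Its partner is a benzene ring bearing a cyano group: C7 is the cyano carbon, attached to the ring and triple-bonded to the terminal N2, and two fluorine atoms stand on the ring, both meta to the carbon that bears the cyano group. As drawn, from left to right, this step is a 1,3-dipolar cycloaddition of a nitrile ylide to a cyano group. Two bonds form, and they join the two molecules at both ends. C8-C7 forms between the ethyl-bearing carbon of the ylide and the cyano carbon. C1-N2 forms between the methylene end and the terminal nitrogen. The ylide contributes a row of three atoms, C1, N4 and C8; the cyano group contributes two, C7 and N2. C7-N2 drops from a triple to a double bond, and the triple bond of the ylide becomes a double bond too. What is new in the product is a five-membered ring of three carbons and two nitrogens with no formal charges: its methylene carbon stands between the two nitrogens, and the two ring carbons joined by the new single bond bear the ethyl group and the difluorophenyl ring. B3LYP-D3(BJ)/def2-SVP for energies, geometries and harmonic frequencies alike, ideal gases at 298.15 K and 1 atm each; in this class two molecules meet at the saddle point, and barriers count from the separated molecules. The Gibbs free energy of activation is the electronic barrier plus the changes in zero-point energy and thermal enthalpy, plus the entropy term, which is minus the temperature times the change in entropy. In electronic energy the barrier is 3.3 kcal/mol, in free energy 15.4 kcal/mol: this step's correction comes to +12.1 kcal/mol. The entropy term alone comes to +11.4 kcal/mol: at the saddle point two molecules move as one unit, and free motion has turned into vibration. +13.3 kcal/mol is the median correction over 34 of the class's steps, and +12.7 kcal/mol to +14.2 kcal/mol holds four in five of them; the step told here lies under that range. Once 13.3 kcal/mol was added, the electronic barrier came within the margin, 0.9 kcal/mol, of the barrier in free energy in at least four of five counted steps; estimate a further step likewise. Here: 3.3 kcal/mol plus 13.3 kcal/mol makes 16.6 kcal/mol, against 15.4 kcal/mol computed: 1.2 kcal/mol apart, outside the margin.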